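Put yourself where the forecaster stood. It could see the structures, the bonds that change, the level and the medium, and it could see no number from the calculation. Here is what it had in front of it: `C[C:6](=O)[O:9][N-:8][C:5](=[O:2])[c:3]1ccccn1>>C[C:6](=O)[O-:9].c1cc[c:3]([N:8]=[C:5]=[O:2])nc1`. As drawn, from left to right, this step is a Lossen rearrangement of an O-acyl hydroxamate anion to an isocyanate and a carboxylate ion.

Read the left side with me. N8 carries the formal negative charge and has two neighbours: C5, the carbonyl carbon with O2 on it, and O9, the oxygen that bears the acetyl group through C6. C5 also holds the pyridine ring through C3, and C3 stands next to the ring nitrogen. Now the right side. C3 is bonded to N8, C5 lies between N8 and O2 in the isocyanate, and O9 has left as part of the carboxylate ion. What must happen, then? C3-N8 forms, C3-C5 breaks and N8-O9 breaks.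

What would you make of that? The forecaster reasoned that the departure of the carboxylate would be the driving event. It thought that the anion and the good leaving group would make cleavage of N8-O9 easy. It therefore expected a barrier below that of a neutral rearrangement. And the migrating carbon? The forecaster pictured C3 bridged between its old partner C5 and its new partner N8. It guessed a stretched C3-C5 and a forming C3-N8 that would be longer still. Where on the path should such a structure stand? The forecaster judged that the bond breaking to the carboxylate would be advanced and that the migration would be only partway. It concluded that the transition state should sit in the middle of the path.

Now turn to the calculation. What follows is electronic energy at ωB97M-V/def2-TZVP on geometries from B3LYP-D3(BJ)/ma-def2-SVP (with p functions on hydrogen) in a conductor-like polarizable continuum model of water wherever nothing else is named, with each barrier counted from the minimum at the reactant end of the path; the geometries were optimised in that medium too. How high is the climb? The calculation gives a barrier of 30.0 kcal/mol in electronic energy above the minimum at the reactant end of the path at ωB97M-V/def2-TZVP//B3LYP-D3(BJ)/ma-def2-SVP (with p functions on hydrogen) in a conductor-like polarizable continuum model of water. The blind forecast of 20.0 kcal/mol for the barrier in electronic energy above the minimum at the reactant end of the path at ωB97M-V/def2-TZVP//B3LYP-D3(BJ)/ma-def2-SVP (with p functions on hydrogen) in a conductor-like polarizable continuum model of water lies 10.0 kcal/mol under the calculated value. And where does the path end? Next comes a reaction energy of -34.1 kcal/mol in electronic energy between the minima at the two ends of the path at ωB97M-V/def2-TZVP//B3LYP-D3(BJ)/ma-def2-SVP (with p functions on hydrogen) in a conductor-like polarizable continuum model of water.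

Go back to the top of that climb and look at the structure. It is a saddle point: the optimised geometry has a single imaginary frequency of 536i cm-1. Start with the bond that the migrating carbon must give up. The structure begins with a C3-C5 distance of 1.52 Å at the reactant end of the path, and then comes a C3-C5 distance of 1.65 Å at the transition state. The forecast of 1.82 Å for C3-C5 is 0.17 Å longer than the calculated value. What about the bond it must make? The finished bond has a C3-N8 distance of 1.39 Å at the product end of the path, and against that stands a C3-N8 distance of 1.94 Å at the transition state. The forecast of 2.02 Å for C3-N8 is 0.08 Å longer than the calculated value and counts as a hit. The third bond, the one to the leaving oxygen, begins with an N8-O9 distance of 1.45 Å at the reactant end of the path, and next comes an N8-O9 distance of 2.13 Å at the transition state.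

How far has each bond come? Charges are IAO charges and bond orders are Wiberg bond orders in the IAO basis, at B3LYP-D3(BJ)/ma-def2-SVP (with p functions on hydrogen). Read that way, the saddle point shows a bond order of 0.33 for C3-N8 at the transition state, a bond order of 0.61 for C3-C5 and a bond order of 0.26 for N8-O9. The neighbouring bonds carry a bond order of 1.69 for C5-N8, a bond order of 1.59 for C5-O2 and a bond order of 1.38 for C6-O9. What of the charges? The leaving oxygen carries -0.28 e on O9 at the reactant end of the path, then -0.58 e on O9 at the transition state. The nitrogen has -0.39 e on N8 at the reactant end of the path, then -0.30 e on N8 at the transition state.

What does the imaginary mode move? N8-O9 makes up 48% of the stretching of the three forming and breaking bonds in the imaginary mode, C3-N8 makes up 40% of the stretching of the three forming and breaking bonds in the imaginary mode, and C3-C5 makes up 11% of the stretching of the three forming and breaking bonds in the imaginary mode. Now the sequence. Along the path the bonds change in one stage. Along the path C3-N8 lags behind N8-O9, and along the path C3-C5 lags behind N8-O9. Along the path C3-C5 and C3-N8 change together.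

Last comes the place of the transition state on the path. Take each bond in turn. C3-N8 has made 31% of its change in bond order at the transition state, C3-C5 has made 36% of its change in bond order, and N8-O9 has made 71% of its change in bond order. The three forming and breaking bonds have made 46% of their change in bond order on average. The blind forecast that the transition state would be central holds: this is a central transition state.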